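`[cH:11]1[cH:2][n:6][n:1][cH:8][n:3]1.CS[C:7](C)=[CH2:4]>>CS[C@:7]1(C)[C@H:2]2[CH:11]=[N:3][C@H:8]([N:1]=[N:6]2)[CH2:4]1`

`[cH:11]1[cH:2][n:6][n:1][cH:8][n:3]1.C[C:7](C)=[CH2:4]>>C[C:7]1(C)[C@H:2]2[CH:11]=[N:3][C@H:8]([N:1]=[N:6]2)[CH2:4]1`

As drawn, from left to right, either reaction is a Diels-Alder reaction of an azine with an alkene or allene.

The azine is the same molecule in the methylthio member and the methyl member: a six-membered ring of three carbon and three nitrogen atoms. In ring order, its atoms are C11, C2, N6, N1, C8 and N3. Each alkene has an unsubstituted methylene carbon, C4, double-bonded to C7, and C7 carries one methyl group in both. In both reactions, C2-C7 and C8-C4 form, so the alkene carbons bridge C2 and C8, two ring carbons separated by N6 and N1 on one side and by C11 and N3 on the other. No bond is drawn as breaking. C7-C4 drops to a single bond, N6-N1 and C11-N3 each rise to a double bond, and C2-N6, N1-C8, C11-C2 and C8-N3 drop to single bonds. The one group that is changed stands on C7, an atom that gains a bond: it is a methylthio group, attached through sulfur, in the methylthio member and a further methyl group in the methyl member. Each product is bicyclic, with C2 and C8 linked by three two-atom bridges: N6-N1, C11-N3 and C7-C4.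

The numbers compared are electronic energies in the gas phase; each structure is the one optimised at B3LYP-D3(BJ)/def2-SVP, whatever the level of its energy; a barrier means, for both members, the height above the separated molecules; no lower barrier is named where the two lie within 1.0 kcal/mol.

The barriers at B3LYP-D3(BJ)/def2-SVP are 17.3 kcal/mol for the methylthio member and 16.8 kcal/mol for the methyl member; at 0.5 kcal/mol apart the two are too close to call.

At ωB97M-V/def2-TZVP, the methylthio member has a barrier of 22.6 kcal/mol and the methyl member one of 20.5 kcal/mol; the gap is 2.1 kcal/mol, and the lower barrier is the methyl member's.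

With the change of level the methylthio member's barrier moves by +5.3 kcal/mol and the methyl member's by +3.7 kcal/mol; the methyl member's barrier less the methylthio member's makes a gap of -0.5 kcal/mol before the change and of -2.1 kcal/mol after, a move of 1.6 kcal/mol.

Across 406 counted pairs of 314 reactions in this class, the median size of a barrier's move is 4.0 kcal/mol, that of a gap's move 0.6 kcal/mol; 1.5 kcal/mol or less holds for eight of ten gaps; 254 of the pairs have a gap that is called at B3LYP-D3(BJ)/def2-SVP: at ωB97M-V/def2-TZVP the order is kept in 202 of these, turned round in 7 and too close to call in 45; the count holds this pair too.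

Turning to a further pair of the class, what the gap is at B3LYP-D3(BJ)/def2-SVP serves as the estimate at ωB97M-V/def2-TZVP, and 1.5 kcal/mol is what eight of ten keep within; a single barrier is another matter: its median move, 4.0 kcal/mol, is at least twice the gap's, 0.6 kcal/mol; these numbers leave aside how near either level comes to the truth.

For this pair the gap's move is 1.6 kcal/mol: beyond the 1.5 kcal/mol of eight in ten; the order of the two is too close to call at B3LYP-D3(BJ)/def2-SVP and called at ωB97M-V/def2-TZVP, with the methyl member the lower.

How often such an estimate holds was counted on some computed cases of the class; for further cases it may hold less often.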